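Look with me at what sits on the reacting atoms in `Cl[C:9]#[N+:1][O-:2].CC/[CH:5]=[CH:3]/[N+](=O)[O-]>>CC[C@H:5]1[O:2][N:1]=[C:9](Cl)[C@@H:3]1[N+](=O)[O-]`. You have two molecules on the left. One is `Cl[C:9]#[N+:1][O-:2]`: a chlorine sits on C9, C9 is triply bonded to N1, and N1 carries O2. N1 bears the positive formal charge and O2 the negative one. The other is `CC/[CH:5]=[CH:3]/[N+](=O)[O-]`: C3 and C5 are joined by a double bond, C3 carries a nitro group and one hydrogen, and C5 carries an ethyl group and one hydrogen. The nitro and ethyl groups stand trans across that double bond as drawn.

What do you find on the right? In `CC[C@H:5]1[O:2][N:1]=[C:9](Cl)[C@@H:3]1[N+](=O)[O-]`, C9 is bonded to C3 and O2 is bonded to C5, so a five-membered ring closes. Walk round it: C5 to O2, O2 to N1, N1 to C9, C9 to C3, and C3 back to C5. Where did the groups go? The chlorine is still on C9, the nitro group is still on C3 and the ethyl group is still on C5. None of these three groups carries a label, and none of their own bonds is among those that change. C3 and C5 now each carry four different groups. How many new bonds do you count? Two, C9-C3 and O2-C5, and both belong to the same step. At the saddle point the reacting atoms form a ring of five atoms: C9, N1, O2, C5 and C3.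

How high is that saddle point?

Each number in a solvent rests on single points at the gas-phase geometries, in electronic energy at B3LYP-D3(BJ)/def2-SVP, and is set against the gas phase; the barrier is counted from the complex of the two partners; up to 0.5 kcal/mol counts as about the same. For the step that joins C9 to C3 and O2 to C5, the calculation finds a barrier of 10.8 kcal/mol in the gas phase. In the conductor-like model acetonitrile lowers the barrier by 0.2 kcal/mol and toluene lowers it by 0.1 kcal/mol: both count as about the same as in the gas phase. In SMD acetonitrile lowers the barrier by 0.4 kcal/mol and toluene raises it by 0.1 kcal/mol: both count as about the same as in the gas phase. Which of the two continuum models is used, the conductor-like one or SMD, moves the barrier by no more than 0.5 kcal/mol for either solvent. The charges are IAO charges. The labelled atoms as drawn are C9, N1 and O2 of the chlorine-bearing molecule and C3 and C5 of the nitro-bearing one; at them C9-C3 and O2-C5 form, C9-N1 drops to a double bond and C3-C5 drops to a single bond. At the transition state the labelled atoms bear 0.19 e less charge, signs aside, than at the reactant end of the path. Take 100 steps computed alike whose labelled atoms bear over 0.10 e less charge, signs aside, at the transition state: acetonitrile in the conductor-like model lowers the barrier in 31 of them, leaves it about the same in 37 and raises it in 32; this step is among the 37 with about the same barrier; in SMD acetonitrile leaves this step's barrier about the same.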